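`CC(C)(C)[N+:5](=[CH2:2])[O-:8].CS[C:4]#[C:9]C`

Five atoms make up the ring in which the bonds of this step change: C2, N5 and O8 from one partner, C4 and C9 from the other. The step as drawn is `CC(C)(C)[N+:5](=[CH2:2])[O-:8].CS[C:4]#[C:9]C>>CS[C:4]1=[C:9](C)[CH2:2][N:5](C(C)(C)C)[O:8]1`. The step drawn here, read from left to right, is a 1,3-dipolar cycloaddition of a nitrone to an alkyne.

One partner, `[CH2:2]=[N+:5]([O-:8])C(C)(C)C`, holds C2 as a methylene end, doubly bonded to N5 in the drawing. N5 carries the tert-butyl group and a formal positive charge, and its neighbour O8 carries a formal negative charge. The other partner, `C[C:9]#[C:4]SC`, has a triple bond between C4 and C9. C4 bears the methylthio group through its sulfur atom, and C9 bears a methyl group.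

Two bonds form: C2-C9 joins the methylene end to the carbon with the methyl group, and O8-C4 joins the oxygen to the carbon with the sulfur. The drawn product, `CS[C:4]1=[C:9](C)[CH2:2][N:5](C(C)(C)C)[O:8]1`, holds a five-membered ring in which nitrogen and oxygen are neighbours. In that drawing C2-N5 drops to a single bond, and C9-C4 stands as a double bond in the ring. C4 keeps the methylthio group, C9 keeps the methyl group and N5 keeps the tert-butyl group. N5-O8 is drawn as a single bond on both sides.

What the drawings leave open is the place of the transition state and its height. Energies are given in electronic energy at B3LYP-D3(BJ)/def2-SVP in the gas phase and a barrier is counted from the complex of the two partners, unless something else is named. Throughout, bond orders are Wiberg bond orders in the IAO basis and charges are IAO charges.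

Where on the path does the transition state lie? The transition state lies at 38% of the stretch of the path in which the bonds change. For the atom pairs C2 with C9 and O8 with C4, the point at 38% of the stretch of the path in which the bonds change has an electronic energy at B3LYP-D3(BJ)/def2-SVP in the gas phase of 17.6 kcal/mol above the complex of the two partners, with 2.10 Å for C2-C9 (bond order 0.38), 2.27 Å for O8-C4 (0.26).

How high is the barrier to this point? The calculation arrives at a barrier of 17.6 kcal/mol in electronic energy above the complex of the two partners at B3LYP-D3(BJ)/def2-SVP in the gas phase. Beside it stands a barrier of 20.6 kcal/mol in electronic energy above the complex of the two partners at ωB97M-V/def2-TZVP//B3LYP-D3(BJ)/def2-SVP in the gas phase.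

How far have the forming bonds C2-C9 and O8-C4 come at the transition state, taken as a pair? At the transition state the two forming bonds stand, on average, at 32% of their change in bond order; under 40% counts as early and over 60% as late, so it is early; the per cent of the stretch measures something else, the place on the way. The path runs in one stage.

The same two atom pairs are the ones to read again on the far side of the transition state. At C2-C9 and O8-C4, the point at 99% of the stretch of the path in which the bonds change has an electronic energy at B3LYP-D3(BJ)/def2-SVP in the gas phase of 26.2 kcal/mol below the complex of the two partners, with 1.53 Å for C2-C9 (bond order 0.97), 1.46 Å for O8-C4 (0.95). From the point at 99% of that stretch the energy has 11.8 kcal/mol yet to fall to the minimum at the product end of the path. The path as a whole carries a -38.0 kcal/mol reaction energy in electronic energy between the minima at the two ends of the path at B3LYP-D3(BJ)/def2-SVP in the gas phase.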